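`[O:1]=[CH2:6].O=[CH:5]/[CH:3]=N\O`

The ring of atoms in which the bonds change holds four atoms at the saddle point, C3, C5, O1 and C6, in the reaction `[O:1]=[CH2:6].O=[CH:5]/[CH:3]=N\O>>O=[CH:5][O:1][CH2:6]/[CH:3]=N\O`. What changes in this step is this: a carbon-carbon bond forms, a carbon-oxygen bond forms, a carbon-carbon bond breaks and a carbon-oxygen double bond becomes a single bond; the class of this step holds steps that start from two molecules, taken from a public data set and computed anew, that share one pattern of such changes with it. For the class it counts which bonds change and which of them share an atom, nothing else in the molecules; no member has more than 10 non-hydrogen atoms. One molecule is formaldehyde, which supplies C6 and O1: C6 bears two hydrogens and is joined to O1 by a double bond. The other is the monooxime of glyoxal, a chain of two carbons. C5 is its aldehyde carbon, with one hydrogen and a doubly bonded oxygen. C3 is its oxime carbon, with one hydrogen and a double bond to a nitrogen that carries a hydroxyl group. The single bond C5-C3 joins these two carbons. Between the two molecules, C6-C3 forms and C5-O1 forms. Within the oxime partner, C5-C3 breaks, and within formaldehyde, C6-O1 drops to a single bond. At C3, the neighbour C5 gives way to C6; at C5, the neighbour C3 gives way to O1. What is new in the product is a formate ester: O1 bridges C5 and C6, C5 bears O1 beside its hydrogen and its doubly bonded oxygen, and C6 is now a methylene carbon between O1 and the oxime carbon C3. B3LYP-D3(BJ)/def2-SVP for energies, geometries and harmonic frequencies alike, ideal gases at 298.15 K and 1 atm each; in this class two molecules meet at the saddle point, and barriers count from the separated molecules. The Gibbs free energy of activation is the electronic barrier plus the changes in zero-point energy and thermal enthalpy, plus the entropy term, which is minus the temperature times the change in entropy. This step's barrier is 44.5 kcal/mol in electronic energy and 57.7 kcal/mol in free energy: a correction of +13.2 kcal/mol. Two molecules become one unit at the saddle point, so free motion turns into vibration: the entropy term alone comes to +12.8 kcal/mol. Over 72 counted steps of the class: a median correction of +13.2 kcal/mol, +11.1 kcal/mol to +15.2 kcal/mol for four in five; this step's correction lies inside that range. To estimate a further step of this class, add 13.2 kcal/mol to its electronic barrier and expect to be within 2.1 kcal/mol, as for at least four in five counted steps. Applied here the rule yields 57.7 kcal/mol, the calculation 57.7 kcal/mol; that leaves 0.0 kcal/mol, which is inside the margin.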